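`N#C[C:5]1(C#N)[CH:8]=[CH:6][CH:9]=[CH:2][CH2:10][S:7]1(=O)=O`

Two cyano groups sit on C5, on one side of the sulfonyl sulfur S7, and a methylene group, C10, sits on its other side, in the reaction as drawn: `N#C[C:5]1(C#N)[CH:8]=[CH:6][CH:9]=[CH:2][CH2:10][S:7]1(=O)=O>>N#C[C:5](C#N)=[CH:8]/[CH:6]=[CH:9]\[CH:2]=[CH2:10].O=[S:7]=O`. The step drawn here, read from left to right, is a cheletropic loss of sulfur dioxide from a 2,7-dihydrothiepine 1,1-dioxide to a hexa-1,3,5-triene whose middle double bond is cis along the chain.

The reactant is a seven-membered ring made of S7, C5, C8, C6, C9, C2 and C10. S7 carries two oxygens and is bonded to the ring carbons C5 and C10. C5 has no hydrogen: its four bonds go to S7, C8 and the two cyano carbons. C10 carries two hydrogens and is bonded to C2. Between C5 and C10 lie the ring's two double bonds, C8-C6 and C9-C2, linked by the single bond C6-C9, and each of these four carbons carries one hydrogen. Two bonds break: C5-S7 and C10-S7. C5-C8, C6-C9 and C2-C10 each rise to a double bond. C8-C6 and C9-C2 each drop to a single bond. The organic product is an open chain of six carbons, ending in C5 with its two cyano groups and in C10 with its two hydrogens. S7 now bears its two oxygens alone, as sulfur dioxide.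

In this class one molecule passes through the saddle point; level, geometries and harmonic frequencies: B3LYP-D3(BJ)/def2-SVP; an ideal gas, 298.15 K, 1 atm; barriers count from the reactant at its lowest located minimum. Three terms lead from the electronic barrier to the free energy of activation: zero-point energy, thermal enthalpy, and minus the temperature times the entropy, each as a change. A correction of -2.9 kcal/mol leads from this step's barrier of 8.9 kcal/mol in electronic energy to 6.0 kcal/mol in free energy. Taken alone the entropy term amounts to -1.3 kcal/mol; with one molecule, translation is kept and rotation nearly so, and what changes is vibration. Four in five of 109 counted steps of the class show a correction from -4.7 kcal/mol to -3.1 kcal/mol, median -4.0 kcal/mol; this step's correction lies over that range. To estimate a further step of this class, take 4.0 kcal/mol off its electronic barrier and expect to be within 0.9 kcal/mol, as for at least four in five counted steps. Here: 4.9 kcal/mol with the median correction, 6.0 kcal/mol by the calculation: 1.1 kcal/mol apart, outside the margin. On the same geometries the more reliable ωB97M-V/def2-TZVP gives this step an electronic barrier of 24.1 kcal/mol.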